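Which bonds change in the step `C[C:6]#[N+:8][N-:4]/[CH:9]=[N:5]/c1cc(F)cc(F)c1>>C[c:6]1[n:8][n:4][cH:9][n:5]1-c1cc(F)cc(F)c1`, and between which atoms? The step drawn here, read from left to right, is a ring closure of an N-imidoyl nitrile imine to a 4H-1,2,4-triazole.

A methyl group sits on C6, one of the two atoms that become bonded. On the other, N5, sits a difluorophenyl ring whose two fluorines stand meta to the ring carbon attached to N5. C9, next to N5, carries a single hydrogen. The reactant is an open chain, neutral overall, that holds a nitrile imine unit joined through N4 to an imine unit. In the nitrile imine unit, C6-N8 is drawn as a triple bond, with a formal positive charge on N8 and a formal negative charge on N4. In the imine unit, C9-N5 is drawn as a double bond. C6 and N5 stand at the two ends of a chain of five atoms. The product is the triazole, a five-membered ring of three nitrogens and two carbons, drawn with no formal charges. No bond between two atoms is gone on the product side. The one new bond is C6-N5, which closes the ring and gives C6 and N5 a third bonded neighbour each. With the ring drawn in alternating bonds, C6-N8 drops to a double bond, C9-N5 drops to a single bond, and N4-C9 rises to a double bond.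

Everything here is at B3LYP-D3(BJ)/def2-SVP in the gas phase, the geometries and harmonic frequencies too; both reaction energies are differences between the reactant and the product, each at its lowest located minimum, product side less reactant side; in this class one molecule becomes another. This step's reaction energy: -46.6 kcal/mol in electronic energy, -44.4 kcal/mol with zero-point energy; the correction is +2.2 kcal/mol. Every vibration keeps some energy even at absolute zero, its zero-point energy, and the correction is the change of that energy; the number of molecules stays the same, so no free motion is traded for vibration: the correction comes from vibrations that have grown stiffer or softer. Leaving the class aside and counting all 17,607 computed steps in which one molecule becomes another, none larger than 26 non-hydrogen atoms, the correction has a median of 0.0 kcal/mol, and four in five lie between -0.9 kcal/mol and +1.9 kcal/mol; without a class to go by, the rule by the count of molecules gives the estimate: the electronic reaction energy itself, with a margin of 1.9 kcal/mol. Narrowed to this class (65 counted steps) the median correction is +2.4 kcal/mol and four in five fall between +2.1 kcal/mol and +2.7 kcal/mol; the step told here stands inside that range. Knowing the class sharpens the estimate: add 2.4 kcal/mol to the electronic reaction energy of a further step to reach the one with zero-point energy, margin 0.3 kcal/mol (how far that range reaches from its median: at least four in five of the counted steps stay within that margin); the margins told here describe the correction's spread, not the reaction energy's accuracy. Here the rule by the count of molecules leaves -46.6 kcal/mol as it stands, and the calculation gives -44.4 kcal/mol: a gap of 2.2 kcal/mol, outside that rule's margin of 1.9 kcal/mol. The class's rule on this step: -46.6 kcal/mol plus 2.4 kcal/mol gives -44.2 kcal/mol, which lies 0.2 kcal/mol from the computed -44.4 kcal/mol, inside the class's margin of 0.3 kcal/mol; here the class's rule comes nearer. This step's electronic reaction energy is better taken from ωB97M-V/def2-TZVP, which on the same geometries gives -54.1 kcal/mol.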